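In `CC[C:1]1=[C:4](Cl)[CH2:5][N:7]=[N:9][CH2:3]1>>CC[C:1]([C:4](Cl)=[CH2:5])=[CH2:3].[N:7]#[N:9]` two bonds have to be broken, C5-N7 and C3-N9, and every bond made on the product side joins atoms already bonded in the ring. As drawn, from left to right, this step is a retro-Diels-Alder loss of dinitrogen from a 3,6-dihydropyridazine to a diene. The reactant is a six-membered ring of four carbon atoms and two adjacent nitrogen atoms. Its carbon-carbon double bond is C4-C1, and its nitrogen-nitrogen double bond is N7-N9. C1 carries an ethyl group and C4 a chlorine atom, while C3 and C5 are methylene carbons bonded to N9 and N7. The product side has two molecules, a chlorinated open-chain diene and dinitrogen. In the diene, C5-C4 rises to a double bond, C1-C3 rises to a double bond, and C4-C1 drops to a single bond that links the two alkene units. N7-N9 becomes the triple bond of dinitrogen. The comparison is of electronic energies in the gas phase; only the level of the energy changes: the geometries are those of B3LYP-D3(BJ)/def2-SVP; reaction energies are differences between the separate, relaxed molecules of the two sides. From B3LYP-D3(BJ)/def2-SVP to ωB97M-V/def2-TZVP this step's reaction energy goes from -29.1 kcal/mol to -35.0 kcal/mol; the shift is -5.9 kcal/mol. Over 345 counted steps of this class, the shift has a median of -5.0 kcal/mol, eight of ten from -6.5 kcal/mol to -3.4 kcal/mol; this step, one of those counted, lies inside that span. Given a further step of the class, the estimate of the reaction energy at ωB97M-V/def2-TZVP is the value at B3LYP-D3(BJ)/def2-SVP less 5.0 kcal/mol; the margin is 1.6 kcal/mol, that span's farthest reach from its median; the margin tells how well the one level can stand in for the other in this class, not how accurate either is. Applied to this step, the rule turns -29.1 kcal/mol into -34.1 kcal/mol (less 5.0 kcal/mol); the value computed at ωB97M-V/def2-TZVP is -35.0 kcal/mol; 0.9 kcal/mol apart, inside the margin.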